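The forecaster thought of one word on seeing these structures: reactive. Here they are, in one line: `C[N+:1](=[CH2:2])[CH2-:4].C1COC(C[C:7]#[CH:9])O1>>C[N:1]1[CH2:2][CH:9]=[C:7](CC2OCCO2)[CH2:4]1`. The step drawn here, read from left to right, is a 1,3-dipolar cycloaddition of an azomethine ylide to an alkyne. Partner A is `[CH2:2]=[N+:1]([CH2-:4])C`, which bears N1, C2 and C4, and partner B is `[CH:9]#[C:7]CC1OCCO1`, which bears C7 and C9.

I read the atoms before anything else. N1 carries a methyl group and the two carbon ends, C2 and C4. C9 is the terminal alkyne carbon, and C7 is the inner one. C7 also bears a methylene group, and that group leads to a ring with two oxygen atoms. The new bonds are C2-C9 and C4-C7. Two bonds form, and a five-membered ring closes. That much I can commit to from the drawing alone.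

Now I follow the forecaster's line of thought. The forecaster reasoned that partner A should be a high-lying and electron-rich dipole. Partner B should be a modest acceptor with only an alkyl group on it. It expected a strong flow from the filled orbital of partner A into the empty orbital of partner B. It reasoned that this pairing should give a low barrier. It expected a further price in free energy for bringing the pair into a rigid transition state.

The bond lengths come next in that line of thought. The forecaster argued that the two ends of partner A were equivalent. Any unevenness should come from partner B. The forecaster reasoned that C9 should have the larger orbital coefficient and the freer approach. The forecaster concluded that C2-C9 should be the shorter and more advanced bond. C4-C7 should lag at the substituted carbon C7. The forecaster reasoned that a low barrier and a large driving force should make the transition state early.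

That is the whole line of thought, and I leave it there. Now I take the calculation, one question at a time.

I begin with the saddle point itself. It has a single imaginary frequency of 256i cm-1. Good, I have a structure to work with.

I take C2-C9 now. The optimised structure has a C2-C9 distance of 2.54 Å at the transition state. The forecast of 2.20 Å for C2-C9 turned out 0.34 Å too short.

Then C4-C7. Here the calculation places a C4-C7 distance of 2.53 Å. The forecast of 2.45 Å for C4-C7 turned out 0.08 Å too short, which counts as a hit.

I want the other end of the path for scale. The finished ring has a C2-C9 distance of 1.50 Å at the product end of the path and a C4-C7 distance of 1.51 Å.

Distances alone leave me short of a scale for the bonds, so I bring in a second measure. The charges are IAO charges and the bond orders are of Wiberg's kind, in the IAO basis, at B3LYP-D3(BJ)/def2-SVP. The saddle point carries a C2-C9 bond order of 0.20 at the transition state and a C4-C7 bond order of 0.19. I check the bonds present in the drawing of the partners too, and there I read a C9-C7 bond order of 2.67, a C2-N1 bond order of 1.36 and an N1-C4 bond order of 1.35. I put the forming bonds on one scale. On average the two forming bonds stand at 17% of their change in bond order. To that I add a synchronicity of 0.98 at the transition state.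

Where does this place the saddle point on the path? The blind forecast that the transition state would be early holds: the transition state is early.

I still have to settle how the two forming bonds relate to each other. At the transition state, C2-C9 and C4-C7 are about equally far along. The motion at the saddle point speaks to the same question: C2-C9 makes up 53% of the stretching of the two forming bonds in the imaginary mode, and C4-C7 makes up 47% of the stretching of the two forming bonds in the imaginary mode. Next I look along the whole path. Along the path C2-C9 and C4-C7 change together. The path has a single stage.

One question is left, and it is energy. I take it in two moves. Here the level is ωB97M-V/def2-TZVP//B3LYP-D3(BJ)/def2-SVP in the gas phase, energies are told in free energy (low modes after Grimme, 1 M) and a barrier is measured from the complex of the two partners, save where something else is named. For the whole step I write down a reaction energy that comes to -76.0 kcal/mol in free energy (low modes after Grimme, 1 M) between the minima at the two ends of the path at ωB97M-V/def2-TZVP//B3LYP-D3(BJ)/def2-SVP in the gas phase.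

Now the climb to the saddle point. The barrier in free energy (low modes after Grimme, 1 M) above the complex of the two partners in the gas phase, always with the saddle point and the minima on both sides as optimised at B3LYP-D3(BJ)/def2-SVP, comes to 5.1 kcal/mol at B3LYP-D3(BJ)/def2-SVP, 6.2 kcal/mol at B3LYP-D3(BJ)/def2-TZVP, 6.2 kcal/mol at M06-2X/6-311+G(d,p), 7.5 kcal/mol at ωB97X-D/def2-TZVP and 6.2 kcal/mol at ωB97M-V/def2-TZVP. The blind forecast of 12.0 kcal/mol for the barrier in free energy (low modes after Grimme, 1 M) above the complex of the two partners at ωB97M-V/def2-TZVP//B3LYP-D3(BJ)/def2-SVP in the gas phase turned out 5.8 kcal/mol too high.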